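`C[C:8]1(C)[CH:2]=[CH:6][C:7](c2ccc(F)cc2)=[CH:3][S:4]1>>C[C:8](C)=[CH:2]/[CH:6]=[C:7](/c1ccc(F)cc1)[CH:3]=[S:4]`

`CC[C:7]1=[CH:3][S:4][C:8](C)(C)[CH:2]=[CH:6]1>>CC/[C:7]([CH:3]=[S:4])=[CH:6]/[CH:2]=[C:8](C)C`

The two reactions shown share their class: either one, taken from left to right as drawn, is a six-electron ring opening of a 2H-thiopyran, in which the bond from sulfur to the saturated ring carbon breaks, to an open-chain thiocarbonyl compound with a cis middle double bond.

The 4-fluorophenyl member and the ethyl member share one skeleton. Each left-hand side is a six-membered ring of one sulfur atom and five carbon atoms, and the saturated ring carbon carries two methyl groups. In ring order, S4 is bonded to C3, C3 to C7, C7 to C6, C6 to C2, C2 to C8 and C8 back to S4. Each right-hand side is an open chain of the same atoms, with S4 at one end and C8, bearing its two methyl groups, at the other. The changes in the bonds are the same in the two reactions. S4-C8 breaks, and the ring is gone with it. C2-C6 drops to a single bond, and C7-C3 drops to a single bond. S4-C3 rises to a double bond, C8-C2 rises to a double bond, and C6-C7 rises to a double bond. C3 and S4 make up the thiocarbonyl group of the right-hand side. The one group that is changed stands on C7: the 4-fluorophenyl member carries a 4-fluorophenyl group there, the ethyl member an ethyl group. On the left-hand side C7 is a ring atom; on the right-hand side it is a chain atom. On either side the group is attached directly to an atom whose bonds change, and it stands two bonds from S4 and three bonds from C8, the atoms of the bond that breaks.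

Only the level changes; the reaction energies stay electronic and in the gas phase; one definition serves both members: right-hand side less left-hand side, taken between the reactant and the product, each at its lowest located minimum; reaction energies are ranked with their signs, the more negative being the lower, and not ranked at 1.0 kcal/mol or less apart; at neither level is a structure relaxed again: reactants and products stand as optimised at B3LYP-D3(BJ)/def2-SVP.

The reaction energies at B3LYP-D3(BJ)/def2-SVP are 13.1 kcal/mol (the 4-fluorophenyl member) and 10.5 kcal/mol (the ethyl member), so that the ethyl member lies 2.6 kcal/mol lower.

At B3LYP-D3(BJ)/def2-TZVP, 12.6 kcal/mol is computed as the reaction energy of the 4-fluorophenyl member, 10.3 kcal/mol as that of the ethyl member; the ethyl member's reaction energy is the lower of the two, by 2.3 kcal/mol.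

On paper, the ethyl member's reaction forwards and the 4-fluorophenyl member's backwards add up to an exchange, whose energy is the ethyl member's reaction energy less the 4-fluorophenyl member's.

The 4-fluorophenyl member's reaction energy shifts by -0.5 kcal/mol between B3LYP-D3(BJ)/def2-SVP and B3LYP-D3(BJ)/def2-TZVP; the ethyl member's shifts by -0.2 kcal/mol; the difference was -2.6 kcal/mol and becomes -2.3 kcal/mol: a change of 0.3 kcal/mol.

For this class the count runs over 263 pairs, which draw on 242 reactions: the median shift of a reaction energy is 0.6 kcal/mol in size, the median change of a difference 0.4 kcal/mol; eight in ten differences change by 0.7 kcal/mol or less; a lower member is named at B3LYP-D3(BJ)/def2-SVP in 222 pairs; at B3LYP-D3(BJ)/def2-TZVP that member stays lower in 216, gives way in none, and the call is too close in 6; that count includes this pair.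

For a pair of the class that was not counted, estimate the difference at B3LYP-D3(BJ)/def2-TZVP by the one at B3LYP-D3(BJ)/def2-SVP; eight times out of ten the two lie within 0.7 kcal/mol; in 216 of the 222 ranked pairs the lower member stays the same; for a single reaction energy the median shift is 0.6 kcal/mol, above the difference's 0.4 kcal/mol yet under two times that; whether either level is right in itself, these counts do not say.

Held against that rule, this pair's difference changes by 0.3 kcal/mol, within the rule's 0.7 kcal/mol; the ethyl member stays the lower member, at B3LYP-D3(BJ)/def2-SVP and at B3LYP-D3(BJ)/def2-TZVP.

How often such an estimate holds was counted on some computed cases of the class; for further cases it may hold less often.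

B3LYP-D3(BJ)/def2-TZVP puts the reaction energies too low: on the same geometries ωB97M-V/def2-TZVP gives +19.4 kcal/mol for the 4-fluorophenyl member and +17.5 kcal/mol for the ethyl member.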